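Which groups sit on or next to the reacting atoms can be read from the drawing: `CC(=O)[C:8](C)=[N+:5]=[N-:4].c1coc([C:6]#[N:3])n1>>CC(=O)[C@:8]1(C)[N:5]=[N:4][N:3]=[C:6]1c1ncco1`. C8 carries a methyl group and an acetyl group and is joined to N5, which is joined in turn to the terminal atom N4. N5 bears a formal positive charge and N4 a formal negative charge. In the other partner, C6 and N3 are the two atoms of the cyano group, with N3 at its open end. The cyano group stands on a five-membered ring that holds one oxygen and one nitrogen. C6 is joined to the ring carbon that lies between these two atoms, and that ring is drawn alike on both sides of the arrow.

As drawn, from left to right, this step is a 1,3-dipolar cycloaddition of a diazo compound to a nitrile.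

Two bonds form, C8-C6 and N4-N3, and they close a new ring of five atoms: C8, N5, N4, N3 and C6. C8-N5 drops to a single bond. C6-N3, triple in the nitrile, is a double bond in the product. C8 in the product has four neighbours: the methyl group, the acetyl group, N5 and C6.

For the path itself, what follows is electronic energy at B3LYP-D3(BJ)/def2-SVP in the gas phase wherever nothing else is named, with each barrier counted from the complex of the two partners. For the changing bonds, the bond orders are of Wiberg's kind, in the IAO basis. The atoms to watch along the way are the pairs C8 and C6, N4 and N3. At 1% of the stretch of the path in which the bonds change the electronic energy at B3LYP-D3(BJ)/def2-SVP in the gas phase is 14.3 kcal/mol above the complex of the two partners, with C8-C6 at 2.59 Å (bond order 0.07), N4-N3 at 2.58 Å (0.04).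

Where does the transition state lie? The transition state lies at 45% of the stretch of the path in which the bonds change. How high does the path reach at that point? The calculation puts the climb at a barrier of 26.0 kcal/mol in electronic energy above the complex of the two partners at B3LYP-D3(BJ)/def2-SVP in the gas phase, with a barrier of 26.4 kcal/mol in electronic energy above the complex of the two partners at ωB97M-V/def2-TZVP//B3LYP-D3(BJ)/def2-SVP in the gas phase right beside it. How far have the bond changes come there? Judged by how far the bond changes have come at the transition state, 37% on average (under 40% early, over 60% late), the transition state is early; the per cent of the stretch says where it lies on the way, which is another measure. Along the path the bonds change in one stage. The transition state is s-trans: the oxygen of the acetyl group lies on the side of its bond to C8 away from the double bond C8-N5.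

Then the bonds to look at are once more C8-C6 and N4-N3. At 97% of the stretch of the path in which the bonds change the electronic energy at B3LYP-D3(BJ)/def2-SVP in the gas phase is 3.8 kcal/mol above the complex of the two partners, with C8-C6 at 1.53 Å (bond order 0.95), N4-N3 at 1.55 Å (0.95). At 97% of that stretch the path is not yet at its end: the energy there lies 4.4 kcal/mol above the minimum at the product end of the path. The step has a -0.6 kcal/mol reaction energy in electronic energy between the minima at the two ends of the path at B3LYP-D3(BJ)/def2-SVP in the gas phase.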